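Which bonds have to change in `Cl[C:3]1=[CH:8][CH:6]=[CH:4]CC1.C[C:2]#[C:1]C=O>>C[C:2]1=[C:1](C=O)[C@:3]2(Cl)CC[C@H:4]1[CH:6]=[CH:8]2`? Two bonds form. C3-C1 joins the ring carbon that bears the chlorine to the alkyne carbon that carries the aldehyde group, and C4-C2 joins the other end of the four-carbon run C3, C8, C6, C4 to the alkyne carbon that carries the methyl group. No bond is drawn as breaking, yet the drawing rearranges what remains: C3-C8 drops to a single bond, C6-C4 drops to a single bond, and C8-C6 rises to a double bond. C1-C2 is triple on the left and double on the right.

The step drawn here, read from left to right, is a Diels-Alder reaction with an alkyne as the dienophile. Turning an acyl group about its bond to the alkyne carbon can give more than one saddle point, and only one of them is given here, so its barrier is not shown to be the lowest; a check of eight reactions of amide, aldehyde, trifluoromethyl ketone and diester alkynes (b3lyp-d3bj with def2-svp, up to five starts each) found two to four, the two lowest about the same in height on six, close on two.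

What has to be known before any barrier means something? First, which structures it rests on. The calculation has a saddle point at which the reacting atoms C1, C2, C3, C4, C6 and C8 form a ring of six atoms. That saddle point and the minima on both sides were optimised at B3LYP-D3(BJ)/def2-SVP, and every other level below is a single point on that set of structures.

Two questions stay open. How high does this saddle point stand above the separated molecules? And how far does that number differ from level to level?

Energies are given in electronic energy at B3LYP-D3(BJ)/def2-SVP in the gas phase and a barrier is counted from the separated molecules, unless something else is named. The optimisation itself supplies a barrier that comes to 12.2 kcal/mol above the separated molecules, in electronic energy at B3LYP-D3(BJ)/def2-SVP in the gas phase. The first single point yields a barrier that comes to 22.4 kcal/mol above the separated molecules, in electronic energy at B3LYP/6-31G(d)//B3LYP-D3(BJ)/def2-SVP in the gas phase. The same basis set with a second functional brings a barrier that comes to 17.5 kcal/mol above the separated molecules, in electronic energy at M06-2X/6-31G(d)//B3LYP-D3(BJ)/def2-SVP in the gas phase. That second functional with the next basis set brings a barrier that comes to 18.5 kcal/mol above the separated molecules, in electronic energy at M06-2X/6-311+G(d,p)//B3LYP-D3(BJ)/def2-SVP in the gas phase. A third functional, with its own basis set, arrives at a barrier that comes to 21.5 kcal/mol above the separated molecules, in electronic energy at ωB97X-D/def2-TZVP//B3LYP-D3(BJ)/def2-SVP in the gas phase.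

What stands at the other end of the path? The optimisation supplies a reaction energy of -52.0 kcal/mol between the separate, relaxed molecules of the two sides, in electronic energy at B3LYP-D3(BJ)/def2-SVP in the gas phase. The first single point carries a reaction energy of -40.5 kcal/mol between the separate, relaxed molecules of the two sides, in electronic energy at B3LYP/6-31G(d)//B3LYP-D3(BJ)/def2-SVP in the gas phase. Next comes a reaction energy of -53.7 kcal/mol between the separate, relaxed molecules of the two sides, in electronic energy at M06-2X/6-31G(d)//B3LYP-D3(BJ)/def2-SVP in the gas phase. The next basis set brings a reaction energy of -49.5 kcal/mol between the separate, relaxed molecules of the two sides, in electronic energy at M06-2X/6-311+G(d,p)//B3LYP-D3(BJ)/def2-SVP in the gas phase. The third functional closes the series with a reaction energy of -48.0 kcal/mol between the separate, relaxed molecules of the two sides, in electronic energy at ωB97X-D/def2-TZVP//B3LYP-D3(BJ)/def2-SVP in the gas phase.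

Back to the saddle point, then: how does each single point stand against the level of the optimisation? With B3LYP-D3(BJ)/def2-SVP as the reference, B3LYP/6-31G(d)//B3LYP-D3(BJ)/def2-SVP gives a barrier, counted from the separated molecules, that is 10.2 kcal/mol higher, in electronic energy in the gas phase. For the second functional on the same basis set, with B3LYP-D3(BJ)/def2-SVP as the reference, M06-2X/6-31G(d)//B3LYP-D3(BJ)/def2-SVP gives a barrier, counted from the separated molecules, that is 5.3 kcal/mol higher, in electronic energy in the gas phase. On the next basis set, with B3LYP-D3(BJ)/def2-SVP as the reference, M06-2X/6-311+G(d,p)//B3LYP-D3(BJ)/def2-SVP gives a barrier, counted from the separated molecules, that is 6.3 kcal/mol higher, in electronic energy in the gas phase. For the third functional, with B3LYP-D3(BJ)/def2-SVP as the reference, ωB97X-D/def2-TZVP//B3LYP-D3(BJ)/def2-SVP gives a barrier, counted from the separated molecules, that is 9.3 kcal/mol higher, in electronic energy in the gas phase.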